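Two bonds have to be made in `COC(=O)[c:9]1[n:11][n:2][cH:4][n:8][n:6]1.COB(OC)[C:10]#[CH:3]>>COB(OC)[C:10]1=[CH:3][C@@:9]2(C(=O)OC)[N:11]=[N:2][C@@H:4]1[N:8]=[N:6]2`: C9-C3 and C4-C10. As drawn, from left to right, this step is a Diels-Alder reaction of an azine with an alkyne.

What are the two molecules? `COC(=O)[c:9]1[n:11][n:2][cH:4][n:8][n:6]1` is a six-membered ring of two carbons and four nitrogens, running C9, N11, N2, C4, N8, N6 and back to C9. C9 carries a methyl ester group and C4 carries a hydrogen. `[CH:3]#[C:10]B(OC)OC` is a terminal alkyne: C10 carries a boron atom with two methoxy groups, and C3 carries a hydrogen.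

Which atoms meet? C9, the ring carbon with the ester group, bonds to C3, the alkyne carbon with the hydrogen. C4, the ring carbon with the hydrogen, bonds to C10, the alkyne carbon with the boron atom.

What becomes of the bonds already present? C3-C10 drops to a double bond. Each of C9-N6, C9-N11, N2-C4 and N8-C4 drops to a single bond. Each of N6-N8 and N11-N2 rises to a double bond.

What is new in the product, `COB(OC)[C:10]1=[CH:3][C@:9]2(C(=O)OC)[N:6]=[N:8][C@H:4]1[N:2]=[N:11]2`? C9 and C4 are now bridgeheads, joined by three bridges of two atoms each. C9 now bears the ester group and C3 as its substituents outside the nitrogen bridges, and C4 bears its hydrogen and C10.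

Barriers from the separated molecules, in electronic energy, in the gas phase, on geometries optimised at B3LYP-D3(BJ)/def2-SVP. The barrier of this step: 7.4 kcal/mol at B3LYP-D3(BJ)/def2-SVP; 12.2 kcal/mol at ωB97M-V/def2-TZVP; the move, +4.8 kcal/mol. In its class 182 steps are computed alike, median move +4.5 kcal/mol; the middle eight tenths reach from +3.6 kcal/mol to +5.9 kcal/mol: this step lies inside that span. The class's median added to the barrier at B3LYP-D3(BJ)/def2-SVP estimates the barrier at ωB97M-V/def2-TZVP for a next step computed alike, 1.4 kcal/mol being the allowance: the sum lay that near in eight of ten or more of the steps counted. With no median added, this step's two barriers, 7.4 kcal/mol and 12.2 kcal/mol, are 4.8 kcal/mol apart; adding the median gives 11.9 kcal/mol and leaves 0.3 kcal/mol: within the allowance. The 182 steps counted include this step.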